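`CC(=O)[C:4](C)=[N+:7]=[N-:3].c1cc([C:2]#[CH:9])ccn1>>CC(=O)[C@@:4]1(C)[N:7]=[N:3][CH:9]=[C:2]1c1ccncc1`

`CC(=O)[C:4](C)=[N+:7]=[N-:3].FC(F)[C:2]#[CH:9]>>CC(=O)[C@:4]1(C)[N:7]=[N:3][CH:9]=[C:2]1C(F)F`

The two reactions drawn here belong to one class: read from left to right, each is a 1,3-dipolar cycloaddition of a diazo compound to an alkyne.

Start with what stays the same. The 4-pyridyl member and the difluoromethyl member share one diazo compound: a carbon, C4, carrying a methyl group and an acetyl group, double-bonded to N7, which is double-bonded in turn to the terminal N3. N7 carries the formal plus charge, N3 the formal minus charge. The other molecule in each member is a terminal alkyne, with C2 triple-bonded to C9 and a hydrogen on C9. The bond changes are shared too. Two bonds form, C4-C2 and N3-C9, and no bond is drawn as breaking outright. C4-N7 drops to a single bond, and C2-C9 goes from triple to double.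

The one thing changed is the group on C2, an atom that gains a bond. In the 4-pyridyl member it is a pyridine ring, joined through the carbon opposite its ring nitrogen. In the difluoromethyl member it is a carbon carrying two fluorines and one hydrogen.

Each product is a five-membered ring of C4, N7, N3, C9 and C2, with one double bond between N7 and N3 and another between C9 and C2. C4 is now a ring carbon with four single bonds, keeping its methyl and acetyl groups, and the changed group stays on C2, right beside it.

A barrier means, for both members, the height above the separated molecules; all barriers here are electronic energies in the gas phase; no lower barrier is named where the two lie within 1.0 kcal/mol; one set of geometries, from B3LYP-D3(BJ)/def2-SVP, serves both levels.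

The 4-pyridyl member comes to a barrier of 18.4 kcal/mol at M06-2X/def2-TZVP, the difluoromethyl member to one of 15.6 kcal/mol; the difluoromethyl member's is the lower by 2.8 kcal/mol.

The barriers at ωB97M-V/def2-TZVP are 16.3 kcal/mol for the 4-pyridyl member and 13.8 kcal/mol for the difluoromethyl member, a gap of 2.5 kcal/mol with the difluoromethyl member as the lower.

The barriers move by -2.1 kcal/mol for the 4-pyridyl member and by -1.8 kcal/mol for the difluoromethyl member between M06-2X/def2-TZVP and ωB97M-V/def2-TZVP; taken as the difluoromethyl member's barrier less the 4-pyridyl member's, the gap is -2.8 kcal/mol at M06-2X/def2-TZVP and -2.5 kcal/mol at ωB97M-V/def2-TZVP, a move of 0.3 kcal/mol.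

With 329 pairs of 315 reactions of this class counted, the median size of a barrier's move is 1.7 kcal/mol, that of a gap's move 0.2 kcal/mol; 0.5 kcal/mol or less is the move of eight gaps in ten; 252 of the pairs have a gap that is called at M06-2X/def2-TZVP: at ωB97M-V/def2-TZVP the order is kept in 239 of these, turned round in none and too close to call in 13; this pair is one of those counted.

Where a further pair of the class comes in, carry the gap over from M06-2X/def2-TZVP to ωB97M-V/def2-TZVP unchanged and allow 0.5 kcal/mol, which covers eight cases of ten; a single barrier is another matter: its median move, 1.7 kcal/mol, is at least twice the gap's, 0.2 kcal/mol; these numbers leave aside how near either level comes to the truth.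

For this pair the gap's move is 0.3 kcal/mol: within the 0.5 kcal/mol that covers eight cases of ten; and the order stands: the lower barrier is the difluoromethyl member's at M06-2X/def2-TZVP and at ωB97M-V/def2-TZVP.

How often such an estimate holds was counted on some computed cases of the class; for further cases it may hold less often.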